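In `COC(=O)[C:5]1=[CH:6][C@@H:9]2C[C@H](Cl)[C@H:1]1[O:3][C:2]2=O>>COC(=O)[C:5]1=[CH:1][C@@H](Cl)C[CH:9]=[CH:6]1.O=[C:2]=[O:3]` the bonds to account for are C9-C2 and C1-O3, and both break. The reactant holds a six-membered carbocycle that bears the ester group and a chlorine. A two-atom bridge, O3 and C2, spans C1 and C9 of that ring, and C2 also carries a carbonyl oxygen. Neither end of the reaction adds a bond between atoms that were unbonded. In the ring, C9-C6 and C5-C1 each rise to a double bond, while C6-C5 drops to a single bond. In the bridge, O3-C2 rises to a double bond. The ester group stays on C5, and the chlorine stays on its carbon. C2, O3 and the carbonyl oxygen leave the ring system as carbon dioxide.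

As drawn, from left to right, this step is a retro-Diels-Alder loss of carbon dioxide from the bicyclic adduct of a 2-pyrone and an alkene.

This one saddle point can carry several barrier numbers, each correct for its own way of counting. How high is the barrier of the step? From which minimum is it counted, and what happens to the number when the starting point or the level of theory is changed?

Unless something else is named, barriers are counted from the reactant at its lowest located minimum and given in electronic energy, in the gas phase, at ωB97M-V/def2-TZVP//B3LYP-D3(BJ)/def2-SVP. The step has a barrier that comes to 38.9 kcal/mol in electronic energy above the reactant at its lowest located minimum at ωB97M-V/def2-TZVP//B3LYP-D3(BJ)/def2-SVP in the gas phase.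

Now the starting point of the count. The minimum at the reactant end of the path is a starting point of its own. The same saddle point has a barrier that comes to 38.7 kcal/mol in electronic energy above the minimum at the reactant end of the path at ωB97M-V/def2-TZVP//B3LYP-D3(BJ)/def2-SVP in the gas phase.

Next comes the level of theory, with the geometries held as they are. One set of structures, the saddle point and the minima on both sides as optimised at B3LYP-D3(BJ)/def2-SVP, gives a barrier in electronic energy above the reactant at its lowest located minimum in the gas phase of 32.2 kcal/mol at B3LYP-D3(BJ)/def2-SVP, 39.5 kcal/mol at M06-2X/def2-TZVP, 36.2 kcal/mol at ωB97X-D/6-311+G(d,p), 39.5 kcal/mol at ωB97X-D/def2-SVP and 38.9 kcal/mol at ωB97M-V/def2-TZVP. Each of these numbers can also be set against the one from the level that produced the geometries. For the first comparison, going from B3LYP-D3(BJ)/def2-SVP to M06-2X/def2-TZVP//B3LYP-D3(BJ)/def2-SVP, in electronic energy in the gas phase, raises the barrier, counted from the reactant at its lowest located minimum, by 7.3 kcal/mol. In the second, going from B3LYP-D3(BJ)/def2-SVP to ωB97X-D/6-311+G(d,p)//B3LYP-D3(BJ)/def2-SVP, in electronic energy in the gas phase, raises the barrier, counted from the reactant at its lowest located minimum, by 4.0 kcal/mol. In the third, going from B3LYP-D3(BJ)/def2-SVP to ωB97X-D/def2-SVP//B3LYP-D3(BJ)/def2-SVP, in electronic energy in the gas phase, raises the barrier, counted from the reactant at its lowest located minimum, by 7.3 kcal/mol.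

What remains is where the step leads: `COC(=O)C1=C[C@@H](Cl)CC=C1` and `O=C=O`. The path ends with a -6.7 kcal/mol reaction energy in electronic energy between the minima at the two ends of the path at ωB97M-V/def2-TZVP//B3LYP-D3(BJ)/def2-SVP in the gas phase. The geometry level returns a -9.9 kcal/mol reaction energy in electronic energy between the minima at the two ends of the path at B3LYP-D3(BJ)/def2-SVP in the gas phase.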